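What barrier and what transition state does the reaction `C=[CH:7][C:9](=O)[NH2:6].[H]/[N:3]=[CH:11]/[CH2:1]C>>O=[C:9]=[NH:6].C/[CH:1]=[CH:11]\[NH2:3].C=[CH2:7]` have?

At first sight of these structures the forecaster pictured a cyclic group transfer in one concerted event, with two molecules trading hydrogens while a carbon-carbon bond was being cut. Partner A is `[H]/[N:3]=[CH:11]/[CH2:1]C`, which bears C1, H1, N3 and C11, and partner B is `C=[CH:7][C:9]([NH2:6])=O`, which bears H6, N6, C7 and C9. The drawing names the heavy atoms involved. C1-H1 breaks and H1-C7 forms, N6-H6 breaks and N3-H6 forms, and C9-C7 breaks. C11-N3 drops to a single bond, C1-C11 rises to a double bond, and C9-N6 rises to a double bond. Two molecules stand on the left and three on the right. At the transition state the reacting atoms form a ring of eight: C1, H1, C7, C9, N6, H6, N3 and C11.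

The forecaster judged a ring of this size to be geometrically awkward. It argued that both hydrogens would have to be partly transferred while a strong carbon-carbon single bond was breaking. The forecaster thought the amide nitrogen a poor hydrogen donor and C7 a weak acceptor; it reasoned that little charge stabilization would be available. The forecaster also reasoned that going from two molecules to three, with a carbon-carbon single bond traded for additional pi bonding, should be clearly uphill on electronic energy. The forecaster concluded that an uphill concerted step through so awkward a ring should pay for both burdens in its barrier. It reasoned that an uphill step should have a late transition state that resembles the products. The forecaster expected C1-H1 to be considerably stretched and the new H1-C7 bond to be fairly short.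

The answer now turns to the calculation. For the energies, the level is ωB97M-V/def2-TZVP//B3LYP-D3(BJ)/def2-SVP in the gas phase and the energies are given in electronic energy, unless something else is named; a barrier is counted from the separated molecules. The overall balance of the step is a reaction energy in electronic energy between the separate, relaxed molecules of the two sides at ωB97M-V/def2-TZVP//B3LYP-D3(BJ)/def2-SVP in the gas phase that comes to 21.3 kcal/mol.

The next question is what it costs to bring the two partners to the saddle point. The electronic distortion energy of partner B at B3LYP-D3(BJ)/def2-SVP in the gas phase, 106.3 kcal/mol, is larger than that of partner A, 72.2 kcal/mol. The 72.2 kcal/mol of electronic energy to distort partner A, the 106.3 kcal/mol of electronic energy to distort partner B and the electronic interaction energy of -123.6 kcal/mol between them add up to the barrier of 54.9 kcal/mol in electronic energy above the separated molecules at B3LYP-D3(BJ)/def2-SVP in the gas phase. The calculation puts the step at a 69.5 kcal/mol barrier in electronic energy above the separated molecules at ωB97M-V/def2-TZVP//B3LYP-D3(BJ)/def2-SVP in the gas phase. The blind forecast of 52.0 kcal/mol for the barrier in electronic energy above the separated molecules at ωB97M-V/def2-TZVP//B3LYP-D3(BJ)/def2-SVP in the gas phase lies 17.5 kcal/mol under the calculated value. On the frontier orbitals of the partners, the gap from the HOMO of partner B to the LUMO of partner A at B3LYP-D3(BJ)/def2-SVP, 7.0 eV, is larger than the gap from the HOMO of partner A to the LUMO of partner B at B3LYP-D3(BJ)/def2-SVP, 5.9 eV.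

The geometry comes next, beginning with the hydrogen that arrives on C7. The optimised structures have an H1-C7 distance of 1.09 Å at the product end of the path and an H1-C7 distance of 1.21 Å at the transition state. The forecast of 1.32 Å for H1-C7 is 0.11 Å longer than the calculated value. The bond that this hydrogen leaves shows a C1-H1 distance of 1.11 Å at the reactant end of the path and a C1-H1 distance of 1.74 Å at the transition state. The forecast of 1.42 Å for C1-H1 is 0.32 Å shorter than the calculated value. The hydrogen H6 stands between its two nitrogens, with an N6-H6 distance of 1.69 Å and an N3-H6 distance of 1.07 Å. The carbon-carbon bond that breaks has a C9-C7 distance of 1.50 Å at the reactant end of the path and a C9-C7 distance of 1.66 Å at the transition state.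

For the electronic picture of the saddle point, the charges are IAO charges and the bond orders are of Wiberg's kind, in the IAO basis, at B3LYP-D3(BJ)/def2-SVP. Between the two molecules, partner A has given up 0.14 e of charge at the transition state, and partner B has taken up 0.14 e of charge at the transition state. The three bonds between heavy atoms in the chain of C1, C11 and N3 and at C9 carry a bond order of 1.47 for C1-C11 at the transition state, a bond order of 1.38 for C11-N3 and a bond order of 1.54 for C9-N6.

What remains is the look of the transition state as a whole. C1-H1 has made 80% of its change in bond order, and H1-C7 has made 67% of its change in bond order. N6-H6 has made 81% of its change in bond order, and N3-H6 has made 80% of its change in bond order. C9-C7 has made 29% of its change in bond order. Along the path the bonds change in one stage. On average the several forming and breaking bonds stand at 67% of their change in bond order at the transition state. The blind forecast that the transition state would be late holds: the transition state is late.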